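I start with the drawing: `O=[C:9]=[CH:6]/[CH:3]=[CH:8]\[CH:1]=[CH:2]\C1OCCO1>>O=[C:9]1[CH:6]=[CH:3][CH:8]=[CH:1][C@H:2]1C1OCCO1`

I read the left side group by group. C9 carries the oxygen and has a double bond to C6, so C9 is the central carbon of a ketene. I walk the chain from there: C9, C6, C3, C8, C1, C2. Each of C6, C3, C8 and C1 bears one hydrogen and no other group. C2 bears one hydrogen and a substituent. That substituent is a saturated ring of five atoms, two of them oxygen. Its carbon between the two oxygens is the atom joined to C2. Along the carbon chain I count three carbon-carbon double bonds: C9 to C6, C3 to C8, C1 to C2.

Now the right side. The two chain ends are joined, so a ring has closed. That ring holds six carbon atoms, and one of them carries the oxygen as a ketone. C9 is the ketone carbon, still bonded to its oxygen. C2 now has four single bonds and keeps its substituent.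

I list the changes. C9-C2 is the new bond. One bond forms and none breaks. C9-C6 drops to a single bond. C3-C8 drops to a single bond. C1-C2 drops to a single bond. C6-C3 rises to a double bond. C8-C1 rises to a double bond.

The step drawn here, read from left to right, is a six-electron ring closure of a dienylketene to a cyclohexa-2,4-dienone.

I fix the terms for the path: energies are given in electronic energy at B3LYP-D3(BJ)/def2-SVP in the gas phase, unless something else is named, and a barrier is counted from the minimum at the reactant end of the path. Bond orders are Wiberg bond orders in the IAO basis.

I follow the path from the reactant end. Where does the transition state lie? The transition state comes at 38% of the stretch of the path in which the bonds change. Judged by how far the bond changes have come, the transition state is early.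

Now I look at C9 and C2 at that point. 38% into the stretch of the path in which the bonds change, the electronic energy at B3LYP-D3(BJ)/def2-SVP in the gas phase stands at 5.9 kcal/mol above the minimum at the reactant end of the path; C9-C2 is 2.23 Å long (bond order 0.27).

How high is the barrier? The climb comes out as a 5.9 kcal/mol barrier in electronic energy above the minimum at the reactant end of the path at B3LYP-D3(BJ)/def2-SVP in the gas phase. Beside it stands a 9.3 kcal/mol barrier in electronic energy above the minimum at the reactant end of the path at ωB97M-V/def2-TZVP//B3LYP-D3(BJ)/def2-SVP in the gas phase.

Do the bonds change in one stage or in several? Along the path the bonds change in one stage.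

I keep my eye on the new bond. At which point of the stretch is C9-C2 midway through its change? C9-C2 reaches half of its change at 54% of the stretch of the path in which the bonds change.

I stay with C9 and C2 and move on along the path. 96% into the stretch of the path in which the bonds change, the electronic energy at B3LYP-D3(BJ)/def2-SVP in the gas phase stands at 18.7 kcal/mol below the minimum at the reactant end of the path; C9-C2 is 1.66 Å long (bond order 0.89). At 96% of that stretch the path is not yet at its end: the energy there lies 11.0 kcal/mol above the minimum at the product end of the path. The step as drawn has a reaction energy of -29.7 kcal/mol in electronic energy between the minima at the two ends of the path at B3LYP-D3(BJ)/def2-SVP in the gas phase.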